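The bonds to make and break stand in `[CH3:7][OH:9].CC(C)(c1ncco1)[CH:8]=[O:1]>>[CH2:7]=[O:9].CC(C)(c1ncco1)[CH2:8][OH:1]`: H7-C8 and H9-O1 form, H7-C7 and O9-H9 break. As drawn, from left to right, this step is an uncatalysed transfer of two hydrogens from an alcohol to a carbonyl group.

The alcohol is methanol, `[CH3:7][OH:9]`: C7 carries three hydrogens, H7 among them, and O9 carries H9. The carbonyl partner is the aldehyde `CC(C)([CH:8]=[O:1])c1ncco1`. Its carbonyl carbon C8 bears one hydrogen, the oxygen O1 and a quaternary carbon. That quaternary carbon holds two methyl groups and a five-membered oxazole ring, attached through the ring carbon that lies between the ring's oxygen and nitrogen. The ring consists of one oxygen, one nitrogen and three carbons, and its two remaining carbons each bear a hydrogen. The methyl groups and the ring carry no labels, and none of their bonds is among those that change.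

Two hydrogens pass between the molecules: H7 from C7 to C8, and H9 from O9 to O1. On the alcohol side, the two atoms that give up hydrogen are neighbours, C7 and O9. On the aldehyde side, the two atoms that take up hydrogen are neighbours as well, C8 and O1. The two unnamed hydrogens on C7 stay where they are, and so does the hydrogen already on C8. C7 and O9 remain joined, and C7-O9 rises to a double bond. C8 and O1 remain joined, and C8-O1 drops to a single bond. All atoms are drawn without formal charge on both sides, and two molecules stand on each side of the arrow.

New on the right are formaldehyde, `[CH2:7]=[O:9]`, in which C7 bears two hydrogens and a double bond to O9, and the primary alcohol `CC(C)([CH2:8][OH:1])c1ncco1`, in which C8 bears two hydrogens, the former H7 among them, and O1 bears the former H9.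

Counted from the separated molecules; in this class two molecules meet at the saddle point; all at B3LYP-D3(BJ)/def2-SVP, geometries and harmonic frequencies too, as ideal gases at 298.15 K and 1 atm each. The Gibbs free energy of activation is the electronic barrier plus the changes in zero-point energy and thermal enthalpy, plus the entropy term, which is minus the temperature times the change in entropy. 19.1 kcal/mol in electronic energy, 29.3 kcal/mol in free energy: a correction of +10.2 kcal/mol. Two molecules become one unit at the saddle point, so free motion turns into vibration: the entropy term alone comes to +13.4 kcal/mol. 91 reactions of the class are counted: their median correction is +9.7 kcal/mol, and four of five run from +8.9 kcal/mol to +10.4 kcal/mol; here it lies inside that range. Adding 9.7 kcal/mol to the electronic barrier of each of these reactions gave the one in free energy to within 0.8 kcal/mol in at least four cases in five: the margin to keep. 19.1 kcal/mol plus 9.7 kcal/mol makes 28.8 kcal/mol; computed: 29.3 kcal/mol; the gap, 0.5 kcal/mol, lies inside the margin. With the geometries unchanged, a better level, ωB97M-V/def2-TZVP, gives this step an electronic barrier of 27.9 kcal/mol.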